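`COC=[C:6]=[O:9].C[C:3](F)=[C:8]=O`

Two bonds have to be made, C3-C6 and C8-O9, and none has to be broken outright: C3-C8 drops to a single bond and C6-O9 drops to a single bond. All four of these atoms start out in two small molecules, each built around a run of carbon, carbon and oxygen joined by double bonds. The whole change, with labels on the reacting atoms, is `COC=[C:6]=[O:9].C[C:3](F)=[C:8]=O>>CO/C=[C:6]1/[O:9][C:8](=O)[C@@:3]1(C)F`.

One partner is methoxyketene, `COC=[C:6]=[O:9]`. Its central carbon is C6, double-bonded on one side to O9 and on the other to a carbon that carries one hydrogen and the methoxy group. The other partner is the ketene `C[C:3](F)=[C:8]=O`. Its end carbon is C3, which carries a methyl group and a fluorine atom and is double-bonded to the central carbon C8. C8 also holds an oxygen that bears no label. So the methoxy partner reacts through its central carbon and its oxygen, and the fluorine partner reacts through its end carbon and its central carbon.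

The product is `CO/C=[C:6]1/[O:9][C:8](=O)[C@@:3]1(C)F`, and it keeps every atom of both partners. It holds one four-membered ring of three carbons and one oxygen. Going round the ring from C3, the atoms are C6, O9 and C8, and C8 is joined to C3 again. C8 keeps its unlabelled oxygen as a carbonyl group, and with O9 it forms a cyclic ester. C6 keeps one double bond, to the carbon outside the ring, so the methoxy group ends up on that carbon, one atom away from the ring, beside its hydrogen. The methyl group and the fluorine atom both stay on C3, the ring carbon between C6 and C8. C3 now has four different neighbours and is a stereocentre, drawn as one configuration.

44 reactions that we have computed ourselves make up a card of this reaction's class: each, as drawn, a [2+2] cycloaddition of two ketenes to a 4-alkylidene beta-lactone (the diketene type), each with a path that joins its two ends; all of them pair ketene or a monosubstituted ketene with a disubstituted ketene, come from parent structures in which the group on the end carbon of one ketene and the second group, beside methyl, on the end carbon of the other are varied, and have 8 to 10 non-hydrogen atoms in all. The level is ωB97M-V/def2-TZVP//B3LYP-D3(BJ)/def2-SVP in the gas phase, the energies are electronic, and a barrier counts from the separated molecules. From 9.5 kcal/mol to 20.2 kcal/mol run the middle eight tenths of the card's barriers; the median of all is 15.7 kcal/mol. With each member left out in turn, the median of the others misses its barrier by 3.5 kcal/mol on the mean and comes within two kcal/mol for 43% of them. This reaction's own estimate, made without it, is 15.9 kcal/mol. Its calculated barrier is 10.4 kcal/mol. That lies inside the span of the card's middle eight tenths. At 5.5 kcal/mol too high, the estimate's miss is larger than the card's mean error of 3.5 kcal/mol. At the saddle point, C3-C6 measures 1.63 Å to 2.05 Å in eight of ten of the card's reactions, 1.91 Å by the card's estimate and 1.96 Å in the calculation; C8-O9 measures 2.18 Å to 2.51 Å in eight of ten of the card's reactions, 2.42 Å by the card's estimate and 2.41 Å in the calculation. By how far its bonds have changed, this is an early transition state.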